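I start from the drawing: `CO[c:1]1o[cH:5][cH:8][cH:7]1.Brc1ccc(C[CH:4]=[O:6])cc1>>CO[C@@:1]12O[C@@H:5]([CH:8]=[CH:7]1)[C@@H:4](Cc1ccc(Br)cc1)[O:6]2`.

Two bonds have to be made: C5-C4 and C1-O6. Now I look at what gives way. C4-O6 drops to a single bond. C5-C8 and C7-C1 each drop to a single bond too. C8-C7 rises to a double bond. C1 carries the methoxy group, and C5 is the other ring carbon beside the ring oxygen, so the aldehyde carbon C4 and the aldehyde oxygen O6 end up bonded to those two carbons. The step drawn here, read from left to right, is a hetero-Diels-Alder reaction of a diene with a heterodienophile.

I fix my attention on the saddle point, where the reacting atoms form a ring of six atoms and the shape is endo. Its geometry was found at B3LYP-D3(BJ)/def2-SVP, and so were the minima on both sides. Every other level here is a single point on those geometries. So I have two questions. How high is the barrier at each level? How far does the number differ from one level to another?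

What follows is electronic energy at B3LYP-D3(BJ)/def2-SVP in the gas phase, with each barrier counted from the separated molecules, wherever nothing else is named.

I take the shifts before the barriers. I hold the functional and swap the basis set: set against B3LYP-D3(BJ)/def2-SVP, B3LYP-D3(BJ)/def2-TZVP//B3LYP-D3(BJ)/def2-SVP raises the barrier, counted from the separated molecules, by 4.5 kcal/mol; both barriers are in electronic energy in the gas phase. Next I hold the basis set and swap the functional: set against B3LYP-D3(BJ)/def2-SVP, PBE0-D3(BJ)/def2-SVP//B3LYP-D3(BJ)/def2-SVP lowers the barrier, counted from the separated molecules, by 3.3 kcal/mol; both barriers are in electronic energy in the gas phase. Then I swap both: set against B3LYP-D3(BJ)/def2-SVP, ωB97M-V/def2-TZVP//B3LYP-D3(BJ)/def2-SVP raises the barrier, counted from the separated molecules, by 3.3 kcal/mol; both barriers are in electronic energy in the gas phase.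

For the barriers themselves, in the same order of levels, one set of structures, the saddle point and the minima on both sides as optimised at B3LYP-D3(BJ)/def2-SVP, gives a barrier in electronic energy above the separated molecules in the gas phase of 9.2 kcal/mol at B3LYP-D3(BJ)/def2-SVP, 13.7 kcal/mol at B3LYP-D3(BJ)/def2-TZVP, 5.9 kcal/mol at PBE0-D3(BJ)/def2-SVP and 12.5 kcal/mol at ωB97M-V/def2-TZVP.

One question remains. Where do the two sides of the drawing lie relative to each other at each level? I begin with a reaction energy that comes to -2.9 kcal/mol in electronic energy between the separate, relaxed molecules of the two sides at B3LYP-D3(BJ)/def2-SVP in the gas phase. Then I have a reaction energy that comes to 1.7 kcal/mol in electronic energy between the separate, relaxed molecules of the two sides at B3LYP-D3(BJ)/def2-TZVP//B3LYP-D3(BJ)/def2-SVP in the gas phase. Next stands a reaction energy that comes to -10.4 kcal/mol in electronic energy between the separate, relaxed molecules of the two sides at PBE0-D3(BJ)/def2-SVP//B3LYP-D3(BJ)/def2-SVP in the gas phase. I close on a reaction energy that comes to -7.6 kcal/mol in electronic energy between the separate, relaxed molecules of the two sides at ωB97M-V/def2-TZVP//B3LYP-D3(BJ)/def2-SVP in the gas phase.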